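`CC(C)C[C:3]#[N+:4][CH-:1][C:5](C)=[CH2:6]>>CC(C)C[C:3]1=[N:4][CH:1]=[C:5](C)[CH2:6]1`

`COC(=O)c1ccc([C:3]#[N+:4][CH-:1][C:5](C)=[CH2:6])cc1>>COC(=O)c1ccc([C:3]2=[N:4][CH:1]=[C:5](C)[CH2:6]2)cc1`

One class holds both reactions shown: taken from left to right as drawn, either one is a 1,5-electrocyclisation of a C-vinyl nitrile ylide.

Both the isobutyl member and the 4-(methoxycarbonyl)phenyl member share one reacting chain of five heavy atoms, C3, N4, C1, C5 and C6, with a methyl group on C5 and a methylene end at C6. On the left-hand side of each reaction stands an open-chain ylide: C3 is triple-bonded to N4, N4 carries a formal positive charge, C1 carries a formal negative charge, and C5 is double-bonded to C6. On the right-hand side stands a neutral five-membered ring with one nitrogen atom. Its atoms run C3, N4, C1, C5, C6 and back to C3. The one new bond on the right-hand side is C3-C6, which closes the ring. No pair of atoms bonded on the left-hand side stands unbonded on the right-hand side. C3-N4 is double on the right-hand side, C5-C6 drops to a single bond, and C1-C5 rises to a double bond. The formal charges are gone. The one group that is changed stands on C3, an atom whose bonds change, on both sides of each reaction. In the isobutyl member, a methylene carbon of that group is bonded to C3, and the branching carbon with its two methyl groups lies further off. In the 4-(methoxycarbonyl)phenyl member, a benzene ring carbon is bonded to C3, and the ester group lies further off, para to C3.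

The four numbers rest on the structures optimised at B3LYP-D3(BJ)/def2-SVP, on which the harmonic frequencies are computed at the same level; two reaction energies within 1.0 kcal/mol of each other are too close to call; otherwise the more negative one is named as the lower; right-hand side less left-hand side, taken between the reactant and the product, each at its lowest located minimum: that is either member's reaction energy; only the kind of energy changes; level and medium stay B3LYP-D3(BJ)/def2-SVP and the gas phase; each free energy is that of ideal gases at 1 atm and 298.15 K. Taken in electronic energy, the reaction energy is -40.5 kcal/mol in the isobutyl member's case and -43.3 kcal/mol in the 4-(methoxycarbonyl)phenyl member's; the difference comes to 2.8 kcal/mol, and the lower value belongs to the 4-(methoxycarbonyl)phenyl member. The isobutyl member's reaction energy in free energy amounts to -37.5 kcal/mol, the 4-(methoxycarbonyl)phenyl member's to -39.4 kcal/mol; the 4-(methoxycarbonyl)phenyl member's reaction energy is the lower of the two, by 1.9 kcal/mol. The difference, the 4-(methoxycarbonyl)phenyl member's reaction energy less the isobutyl member's, is what a formal exchange would cost or give: the 4-(methoxycarbonyl)phenyl member's reaction forwards together with the isobutyl member's backwards. The step from electronic energy to free energy changes the reaction energy of the isobutyl member by +3.0 kcal/mol and that of the 4-(methoxycarbonyl)phenyl member by +3.9 kcal/mol; the difference between the two changes by 0.9 kcal/mol, from -2.8 kcal/mol to -1.9 kcal/mol. In this class, where 112 pairs of 98 reactions are counted, this change of the kind of energy shifts a reaction energy by 3.9 kcal/mol and the difference within a pair by 0.6 kcal/mol, median sizes; in eight pairs out of ten the difference changes by at most 1.1 kcal/mol; ranking is possible in electronic energy for 81 pairs: in free energy the ranking comes out the same in 78, opposite in none, too close to call in 3; that count includes this pair. Given a further pair from this class, no correction is applied: the difference in electronic energy is taken over in free energy, and eight times out of ten that misses by 1.1 kcal/mol or less; the lower member stays the lower in 78 of 81 pairs that can be ranked; for a single reaction energy the median shift is 3.9 kcal/mol, two times the difference's 0.6 kcal/mol or more; the counts compare one setting with the other and give no verdict on the harmonic treatment. Held against that rule, this pair's difference changes by 0.9 kcal/mol, within the rule's 1.1 kcal/mol; the ranking is the same both times: the 4-(methoxycarbonyl)phenyl member lies lower in electronic energy and in free energy.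

How often such an estimate holds was counted on some computed cases of the class; for further cases it may hold less often.

The electronic reaction energies are better taken from ωB97M-V/def2-TZVP, which on the same geometries gives -48.9 kcal/mol for the isobutyl member and -51.0 kcal/mol for the 4-(methoxycarbonyl)phenyl member.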